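`O=[C:9]1[O:3][CH2:1][C@H:6]1c1ccccn1>>O=[C:9]=[CH:6]c1ccccn1.[O:3]=[CH2:1]`

`CN(C)C(=O)[C@@H:6]1[CH2:1][O:3][C:9]1=O>>CN(C)C(=O)[CH:6]=[C:9]=O.[CH2:1]=[O:3]`

Read from left to right, both reactions drawn here are of one class: each is a [2+2] cycloreversion of a beta-lactone to a ketene and a carbonyl compound.

One change separates the two structures: the group on C6. The 2-pyridyl member carries a pyridine ring there, bonded to C6 through the ring carbon next to the ring nitrogen. The dimethylcarbamoyl member carries an amide carbonyl carbon there, with the dimethylamino nitrogen on it. The rest of the two reactants is the same. Each reactant is a lactone built on a four-membered ring. Going round that ring: C9, the carbonyl carbon with its exocyclic oxygen; O3, the ring oxygen; C1, a methylene carbon; C6, a ring carbon with one hydrogen and the varied group. In both members two ring bonds break, C6-C1 and O3-C9. The other two ring bonds are C6-C9 and C1-O3, and each rises to a double bond. So the varied group sits directly on a reacting atom: C6 gives up its bond to C1 and ends up doubly bonded to C9. Each reaction gives two products. C9 and C6 end up in a ketene, with the carbonyl oxygen still on C9 and the hydrogen and the varied group still on C6. C1 and O3 end up as formaldehyde, the same molecule in both members.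

The level B3LYP-D3(BJ)/def2-SVP and the gas phase apply to every barrier here; one set of geometries, from B3LYP-D3(BJ)/def2-SVP, serves both kinds of energy, and the harmonic frequencies come from there too; a barrier means, for both members, the height above the reactant at its lowest located minimum; which barrier is the lower is said only for gaps over 1.0 kcal/mol; a zero-point-corrected energy holds the electronic energy and the zero-point energy of the harmonic vibrations.

In electronic energy, the 2-pyridyl member has a barrier of 50.9 kcal/mol and the dimethylcarbamoyl member one of 58.3 kcal/mol; the 2-pyridyl member's is the lower by 7.4 kcal/mol.

In the zero-point-corrected energy one finds a barrier of 47.8 kcal/mol for the 2-pyridyl member and of 54.9 kcal/mol for the dimethylcarbamoyl member; between the two lies a gap of 7.1 kcal/mol, the 2-pyridyl member being the lower.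

The 2-pyridyl member's barrier moves by -3.1 kcal/mol from electronic energy to the zero-point-corrected energy, the dimethylcarbamoyl member's by -3.4 kcal/mol; taken as the dimethylcarbamoyl member's barrier less the 2-pyridyl member's, the gap is +7.4 kcal/mol in electronic energy and +7.1 kcal/mol in the zero-point-corrected energy, a move of 0.3 kcal/mol.

Among 170 counted pairs that 138 reactions of the class form, 3.0 kcal/mol is the median size of a barrier's move and 0.2 kcal/mol that of a gap's; eight of ten gaps move by 0.5 kcal/mol or less; counted over the 129 pairs whose gap is called in electronic energy: the same order in the zero-point-corrected energy in 124, the other order in none, too close to call in 5; this pair is one of those counted.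

Where a further pair of the class comes in, the gap in the zero-point-corrected energy is estimated as the gap in electronic energy, plus or minus 0.5 kcal/mol in eight cases of ten; the barriers themselves move at least twice as far: 3.0 kcal/mol in the median against 0.2 kcal/mol; none of these numbers says how accurate the harmonic treatment is.

This pair's own move of the gap, 0.3 kcal/mol, lies within the 0.5 kcal/mol that covers eight cases of ten; the pair's order holds: the 2-pyridyl member has the lower barrier in electronic energy and in the zero-point-corrected energy.

How often such an estimate holds was counted on some computed cases of the class; for further cases it may hold less often.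

On the same geometries the more reliable ωB97M-V/def2-TZVP gives electronic barriers of 59.0 kcal/mol for the 2-pyridyl member and 63.1 kcal/mol for the dimethylcarbamoyl member.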